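`C[C:8](=[O:5])[CH:4]=[C:6]=[O:7].[CH2:10]=[O:1]>>C[C:8]1=[CH:4][C:6](=[O:7])[O:1][CH2:10][O:5]1`

`C[C:8](=[O:5])[CH:4]=[C:6]=[O:7].C[CH:10]=[O:1]>>C[C:8]1=[CH:4][C:6](=[O:7])[O:1][C@H:10](C)[O:5]1`

The pair shown is made of two reactions of a single class: from left to right as drawn, a [4+2] cycloaddition of an alpha-oxoketene with a carbonyl compound to a 1,3-dioxin-4-one each time.

Both the hydrogen member and the methyl member start from one and the same alpha-oxoketene on the left-hand side: C6 carries O7 and is joined to C4, and C4 is joined to C8, which carries the ketone oxygen O5. Beside it stands the carbonyl compound, with C10 doubly bonded to O1. The right-hand side of each reaction is a single molecule. That molecule holds a six-membered ring. Two bonds are new on the right-hand side, O5-C10 and C6-O1, and they link the two molecules of the left-hand side. No bond is gone entirely: O5-C8, C4-C6 and C10-O1 each drop to a single bond, and C8-C4 rises to a double bond. The one group changed stands on C10, itself an atom whose bonds change: the hydrogen member has a hydrogen there, the methyl member a methyl group, on the carbonyl carbon on the left-hand side and on the ring carbon between O1 and O5 on the right-hand side.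

One definition serves both members: right-hand side less left-hand side, taken between the separate, relaxed molecules of the two sides; which member has the lower, that is the more negative, reaction energy is said only for differences above 1.0 kcal/mol; the structures of reactants and products were optimised once, at B3LYP-D3(BJ)/def2-SVP, and both levels use them; the reaction energies compared are electronic ones, for the gas phase.

The hydrogen member has a reaction energy of -38.2 kcal/mol at M06-2X/def2-TZVP, the methyl member one of -35.4 kcal/mol, so that the hydrogen member lies 2.8 kcal/mol lower.

Taken at ωB97M-V/def2-TZVP, the reaction energy is -35.5 kcal/mol in the hydrogen member's case and -33.3 kcal/mol in the methyl member's: the hydrogen member is lower in reaction energy by 2.2 kcal/mol.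

On paper, the methyl member's reaction forwards and the hydrogen member's backwards add up to an exchange, whose energy is the methyl member's reaction energy less the hydrogen member's.

Between M06-2X/def2-TZVP and ωB97M-V/def2-TZVP the shifts in reaction energy are +2.7 kcal/mol for the hydrogen member, +2.1 kcal/mol for the methyl member; that takes the difference from +2.8 kcal/mol to +2.2 kcal/mol: a change of 0.6 kcal/mol.

For 824 pairs from 468 reactions of the class, a pair's difference changes by a median of 0.3 kcal/mol, against 1.9 kcal/mol for a reaction energy alone, both as sizes; in eight pairs out of ten the change is 0.5 kcal/mol or less; for the 567 pairs that can be ranked at M06-2X/def2-TZVP, the ranking at ωB97M-V/def2-TZVP is the same in 527, reversed in none and too close to call in 40; this pair is part of that count.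

For one more pair from the class, the difference at M06-2X/def2-TZVP is kept as the estimate at ωB97M-V/def2-TZVP, with 0.5 kcal/mol either way covering eight cases out of ten; the lower member stays the lower in 527 of 567 pairs that can be ranked; one reaction energy alone shifts by 1.9 kcal/mol in the median, at least double the 0.3 kcal/mol of a difference; what is measured is the change of level, not the error of either level.

Carried over unchanged, this pair's difference would be off by 0.6 kcal/mol, outside the 0.5 kcal/mol allowed; at M06-2X/def2-TZVP as at ωB97M-V/def2-TZVP, the lower reaction energy belongs to the hydrogen member.

How often such an estimate holds was counted on some computed cases of the class; for further cases it may hold less often.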